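Here is what the forecaster had in front of it: `C[C:8](=O)[CH2:5]/[CH:1]=[N:7]/O>>C[C:8](=O)[N:7](O)[CH:1]=[CH2:5]`. The forecaster pictured the acetyl group moving across three atoms, from C5 to N7.

I check that against the drawing. C8 carries a methyl group and the carbonyl oxygen. C5 links C8 to C1. C1 is double-bonded to N7, and N7 carries the hydroxyl group. C8-N7 forms and C5-C8 breaks. C5-C1 rises to a double bond and C1-N7 drops to a single bond. The reacting atoms C8, C5, C1 and N7 make a ring of four atoms at the transition state.

Now I follow the forecaster's argument, one step at a time. The forecaster reasoned that the nitrogen lone pair would attack the carbonyl carbon. It reasoned that C5 would take up the electron density through the developing carbon-carbon double bond. The forecaster thought a cyclic arrangement of four atoms would be poorly aligned for orbital overlap. That should push the barrier up. The carbonyl group on C8 should help somewhat, because its empty orbital could accept the lone pair. The hydroxyl group on N7 should make the nitrogen a weaker nucleophile. That would add a little to the barrier. The forecaster concluded on one figure for the barrier.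

Next comes the shape of the path. The forecaster reasoned that the product would gain amide-type conjugation and a carbon-carbon double bond conjugated to nitrogen. It reasoned that the oxime double bond and a carbon-carbon single bond would be lost. The step should then be roughly thermoneutral to mildly downhill. With little driving force, the transition state should sit near the middle of the path. The forecaster expected both partial bonds to be considerably stretched. It judged that C8-N7 should be a bit shorter than C5-C8, because the nitrogen-carbon contact would need to be tighter.

I turn to the calculation, and I fix the convention before any energy. Barriers are counted from the minimum at the reactant end of the path; unless something else is named they are given in electronic energy, in the gas phase, at ωB97M-V/def2-TZVP//B3LYP-D3(BJ)/def2-SVP. The step as a whole comes out with a 3.2 kcal/mol reaction energy in electronic energy between the minima at the two ends of the path at ωB97M-V/def2-TZVP//B3LYP-D3(BJ)/def2-SVP in the gas phase. At this level the step is uphill, above the forecast range of roughly thermoneutral to mildly downhill. For the climb itself the calculation has a 61.4 kcal/mol barrier in electronic energy above the minimum at the reactant end of the path at ωB97M-V/def2-TZVP//B3LYP-D3(BJ)/def2-SVP in the gas phase. The blind forecast of 42.0 kcal/mol for the barrier in electronic energy above the minimum at the reactant end of the path at ωB97M-V/def2-TZVP//B3LYP-D3(BJ)/def2-SVP in the gas phase lies 19.4 kcal/mol under the calculated value.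

Now the geometry, starting with the new bond. It ends as C8-N7 measuring 1.39 Å at the product end of the path. The optimised saddle structure has C8-N7 measuring 1.69 Å at the transition state. The forecast of 1.95 Å for C8-N7 is 0.26 Å longer than the calculated value.

The old bond is next. It starts as C5-C8 measuring 1.53 Å at the reactant end of the path. Computed, the saddle structure has C5-C8 measuring 2.11 Å at the transition state. The forecast of 2.05 Å for C5-C8 is 0.06 Å shorter than the calculated value and counts as a hit.

I want the electrons as well. The bond orders are of Wiberg's kind, in the IAO basis and the charges are IAO charges, at B3LYP-D3(BJ)/def2-SVP. The carbonyl carbon goes from a charge of 0.40 e on C8 at the reactant end of the path to a charge of 0.40 e on C8 at the transition state. The departing carbon goes from a charge of -0.30 e on C5 at the reactant end of the path to a charge of -0.43 e on C5 at the transition state. The nitrogen goes from a charge of -0.12 e on N7 at the reactant end of the path to a charge of 0.01 e on N7 at the transition state.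

Last question: how far has each bond come? The forming bond and the breaking bond show C8-N7 with a bond order of 0.62 and C5-C8 with a bond order of 0.43. The remaining two show C5-C1 with a bond order of 1.26 and C1-N7 with a bond order of 1.59. C8-N7 has covered 55% of the way to its product bond order. C5-C8 has covered 57% of the way to its product bond order. On average the two forming and breaking bonds stand at 56% of their change in bond order. On the balance of the pair, at the transition state, C5-C8 and C8-N7 are about equally far along, with a synchronicity of 0.98 at the transition state. Along the path C8-N7 and C5-C8 change together, and the path has a single stage. The blind forecast that the transition state would be central holds: the transition state is central.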